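`C[C:8]([CH3:6])=[C:7](C)[C:3](C(F)(F)F)=[O:9]`

Student: When the group on C3 is changed, what else changes along with the barrier?

Tutor: Which quantity, among those we can follow across all eight members, goes along with the height of the barrier? Let us start from one member drawn out in full, the trifluoromethyl one: `C[C:8]([CH3:6])=[C:7](C)[C:3](C(F)(F)F)=[O:9]>>C[C:8](=[CH2:6])/[C:7](C)=[C:3](/C(F)(F)F)[OH:9]`. Read the left side atom by atom. H6 sits on the methyl carbon C6, and C6 is attached to C8. C8 is double-bonded to C7, C7 is joined to C3, and C3 carries the carbonyl oxygen O9. H6 travels from carbon to oxygen along this chain: H6-C6 breaks and H6-O9 forms in the same step. Now read the right side. C6-C8 rises to a double bond, and C7-C3 rises to a double bond. C8-C7 drops to a single bond, and C3-O9 drops to a single bond. O9 ends up as a hydroxyl oxygen.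

All eight members share this chain and these labels. Compare `C[C:8]([CH3:6])=[C:7](C)[C:3](=[O:9])c1ccccc1`, the reactant of the phenyl member, with `C[C:8]([CH3:6])=[C:7](C)[C:3](=[O:9])C#N`, the reactant of the cyano member. The atoms from C6 to O9 are drawn alike in both, and the difference lies in the group on C3. That group and O9 are attached to the same carbon. C7 and C8 lie between the group and C6, the carbon that gives up H6.

As drawn, the eight groups sort themselves by their rings. Phenyl, pentafluorophenyl and 4-cyanophenyl each attach through a six-membered carbon ring. The pentafluorophenyl ring bears five fluorines, and the 4-cyanophenyl ring bears a cyano group opposite the point of attachment. The 2-furyl group attaches through a five-membered ring with an oxygen in it, and cyclopropyl through a three-membered ring. Trifluoromethyl, methoxymethyl and cyano have no ring at all.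

How high is the climb for each of them? One note for the numbers: what follows is electronic energy at ωB97M-V/def2-TZVP on geometries from B3LYP-D3(BJ)/def2-SVP in the gas phase, with each barrier counted from the reactant at its lowest located minimum, wherever nothing else is named. Begin with two members already drawn: in the calculation, the barrier in electronic energy above the reactant at its lowest located minimum at ωB97M-V/def2-TZVP//B3LYP-D3(BJ)/def2-SVP in the gas phase for the phenyl member, 32.2 kcal/mol, is higher than that for the trifluoromethyl member, 29.2 kcal/mol. Beside them, the barrier in electronic energy above the reactant at its lowest located minimum at ωB97M-V/def2-TZVP//B3LYP-D3(BJ)/def2-SVP in the gas phase for the pentafluorophenyl member, 29.0 kcal/mol, and that for the cyclopropyl member, 29.9 kcal/mol, are about the same. Turning to a further pair, the barrier in electronic energy above the reactant at its lowest located minimum at ωB97M-V/def2-TZVP//B3LYP-D3(BJ)/def2-SVP in the gas phase for the 2-furyl member, 30.6 kcal/mol, is higher than that for the cyano member, 28.5 kcal/mol. A fourth pair completes the eight, and there the barrier in electronic energy above the reactant at its lowest located minimum at ωB97M-V/def2-TZVP//B3LYP-D3(BJ)/def2-SVP in the gas phase for the methoxymethyl member, 29.5 kcal/mol, is lower than that for the 4-cyanophenyl member, 31.5 kcal/mol. Over the whole group the calculation shows a range of 3.7 kcal/mol between the lowest and the highest value of the barrier in electronic energy above the reactant at its lowest located minimum at ωB97M-V/def2-TZVP//B3LYP-D3(BJ)/def2-SVP in the gas phase in the series.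

Now we can look for a companion to those barriers, one quantity at a time. How far have the two reacting bonds come at the saddle point? Bond orders are Wiberg bond orders in the IAO basis and charges are IAO charges, at B3LYP-D3(BJ)/def2-SVP. Take one member: H6-O9 has made 51% of its change in bond order at the transition state of the trifluoromethyl member, and H6-C6 has made 56% of its change in bond order. H6-C6 and H6-O9 are about equally far along at the transition state of the trifluoromethyl member. Two further members allow a comparison of the average: the two forming and breaking bonds have made 52% of their change in bond order on average at the transition state of the cyano member, and the two forming and breaking bonds have made 55% of their change in bond order on average at the transition state of the cyclopropyl member. The transition state is central in all eight members.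

Next, look at the atom that bears the group. What charge does C3 carry in each reactant? The calculation finds a charge of 0.30 e on C3 at the reactant end of the path for the trifluoromethyl member, a charge of 0.35 e on C3 at the reactant end of the path for the phenyl member and a charge of 0.35 e on C3 at the reactant end of the path for the pentafluorophenyl member. For three further members it has a charge of 0.35 e on C3 at the reactant end of the path for the cyclopropyl member, a charge of 0.33 e on C3 at the reactant end of the path for the 2-furyl member and a charge of 0.32 e on C3 at the reactant end of the path for the cyano member. Then come a charge of 0.34 e on C3 at the reactant end of the path for the methoxymethyl member and a charge of 0.35 e on C3 at the reactant end of the path for the 4-cyanophenyl member. Across the series the barrier in electronic energy above the reactant at its lowest located minimum at ωB97M-V/def2-TZVP//B3LYP-D3(BJ)/def2-SVP in the gas phase shows no usable straight-line relation with the charge on C3 at the reactant end of the path.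

One more quantity remains to be read, and it compares the two ends of the reaction drawn at the start. How much energy separates each reactant from its product? Here we have a reaction energy for the trifluoromethyl member of 8.1 kcal/mol in electronic energy between the reactant and the product, each at its lowest located minimum at ωB97M-V/def2-TZVP//B3LYP-D3(BJ)/def2-SVP in the gas phase and a reaction energy for the phenyl member of 10.8 kcal/mol in electronic energy between the reactant and the product, each at its lowest located minimum at ωB97M-V/def2-TZVP//B3LYP-D3(BJ)/def2-SVP in the gas phase. Beside them stand a reaction energy for the pentafluorophenyl member of 7.5 kcal/mol in electronic energy between the reactant and the product, each at its lowest located minimum at ωB97M-V/def2-TZVP//B3LYP-D3(BJ)/def2-SVP in the gas phase and a reaction energy for the cyclopropyl member of 11.6 kcal/mol in electronic energy between the reactant and the product, each at its lowest located minimum at ωB97M-V/def2-TZVP//B3LYP-D3(BJ)/def2-SVP in the gas phase. The next pair consists of a reaction energy for the 2-furyl member of 10.7 kcal/mol in electronic energy between the reactant and the product, each at its lowest located minimum at ωB97M-V/def2-TZVP//B3LYP-D3(BJ)/def2-SVP in the gas phase and a reaction energy for the cyano member of 5.8 kcal/mol in electronic energy between the reactant and the product, each at its lowest located minimum at ωB97M-V/def2-TZVP//B3LYP-D3(BJ)/def2-SVP in the gas phase. Alongside these are a reaction energy for the methoxymethyl member of 9.5 kcal/mol in electronic energy between the reactant and the product, each at its lowest located minimum at ωB97M-V/def2-TZVP//B3LYP-D3(BJ)/def2-SVP in the gas phase and a reaction energy for the 4-cyanophenyl member of 10.0 kcal/mol in electronic energy between the reactant and the product, each at its lowest located minimum at ωB97M-V/def2-TZVP//B3LYP-D3(BJ)/def2-SVP in the gas phase. Does the reaction energy go along with the barrier here?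

Among the eight members, in twelve of the thirteen pairs that differ in both, the lower barrier in electronic energy above the reactant at its lowest located minimum at ωB97M-V/def2-TZVP//B3LYP-D3(BJ)/def2-SVP in the gas phase goes with the lower reaction energy between the reactant and the product, each at its lowest located minimum, in the other one with the higher; in three further pairs the barrier differs though the reaction energy does not.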